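I start with what is drawn. One partner is `CC(=O)[C:2]#[N+:6][O-:1]`. Its reacting atoms run C2, N6, O1 in a line of three. C2 carries an acetyl group. N6 bears the formal positive charge, O1 the formal negative one. The other partner is `c1ccc([C:5]#[CH:9])nc1`. Here C5 and C9 share a triple bond. C5 is attached to the pyridine ring, at the carbon next to the ring nitrogen. C9 carries only a hydrogen.

Now the product, `CC(=O)[c:2]1[n:6][o:1][cH:9][c:5]1-c1ccccn1`. I trace the ring: C2, N6, O1, C9, C5, back to C2. Five atoms. Two bonds are new. C2-C5 forms. O1-C9 forms. So the acetyl group and the pyridyl group end up on neighbouring ring carbons, and the carbon with the hydrogen ends up beside the oxygen. At the saddle point the reacting atoms form a ring of five atoms, the same five.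

That is the step. What is open? How high is the barrier? And how far does that one answer move when the same saddle point is evaluated in another way? I commit to one convention before I quote anything: what follows is electronic energy at ωB97M-V/def2-TZVP on geometries from B3LYP-D3(BJ)/def2-SVP in the gas phase wherever nothing else is named, with each barrier counted from the separated molecules.

In that convention the calculation finds a 12.1 kcal/mol barrier in electronic energy above the separated molecules at ωB97M-V/def2-TZVP//B3LYP-D3(BJ)/def2-SVP in the gas phase.

Next I keep the geometries fixed and go through the other methods. Side by side, with the saddle point and the minima on both sides kept as optimised at B3LYP-D3(BJ)/def2-SVP, the barrier in electronic energy above the separated molecules in the gas phase comes to 8.6 kcal/mol at B3LYP-D3(BJ)/def2-SVP, 14.9 kcal/mol at B3LYP/6-31G(d), 7.2 kcal/mol at B3LYP-D3(BJ)/6-31G(d), 11.2 kcal/mol at PBE0-D3(BJ)/def2-TZVP and 12.1 kcal/mol at ωB97M-V/def2-TZVP.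

I take the shifts one at a time. To begin, set against B3LYP-D3(BJ)/def2-SVP, B3LYP/6-31G(d)//B3LYP-D3(BJ)/def2-SVP raises the barrier, counted from the separated molecules, by 6.3 kcal/mol, both in electronic energy in the gas phase. Next, set against B3LYP-D3(BJ)/def2-SVP, B3LYP-D3(BJ)/6-31G(d)//B3LYP-D3(BJ)/def2-SVP lowers the barrier, counted from the separated molecules, by 1.4 kcal/mol, both in electronic energy in the gas phase. Then, set against B3LYP-D3(BJ)/def2-SVP, PBE0-D3(BJ)/def2-TZVP//B3LYP-D3(BJ)/def2-SVP raises the barrier, counted from the separated molecules, by 2.6 kcal/mol, both in electronic energy in the gas phase.

What remains is the surroundings of the molecules. I go through the four cases in turn. To open, going from the gas phase to a conductor-like polarizable continuum model of toluene at B3LYP-D3(BJ)/def2-SVP, in electronic energy, raises the barrier, counted from the separated molecules, by 1.8 kcal/mol. Next, going from the gas phase to the SMD (solvation model based on density) continuum model of toluene at B3LYP-D3(BJ)/def2-SVP, in electronic energy, raises the barrier, counted from the separated molecules, by 1.9 kcal/mol.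

Two cases are left. Here going from the gas phase to a conductor-like polarizable continuum model of acetonitrile at B3LYP-D3(BJ)/def2-SVP, in electronic energy, raises the barrier, counted from the separated molecules, by 3.3 kcal/mol. And as the closing entry, going from the gas phase to the SMD (solvation model based on density) continuum model of acetonitrile at B3LYP-D3(BJ)/def2-SVP, in electronic energy, raises the barrier, counted from the separated molecules, by 3.3 kcal/mol.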